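On seeing the structures, the forecaster thought of a shift of one carbon group from one end of a three-carbon unit to the other. The reactant is `[H]/N=C(\C)C/C(N)=C/C`, with labels `[H]/N=[C:1](\C)[CH2:2]/[C:5](N)=[CH:4]/C`, and the product is `[H]/N=C(\C)C(C)C(=C)N`, with labels `[H]/N=[C:1](\C)[CH:4](C)[C:5](N)=[CH2:2]`. In the reactant the imine carbon C1 is bonded to the methylene carbon C2. C2 is bonded to C5, which bears the amino group and is drawn with a double bond to C4. C4 bears a methyl group. In the product C1 is bonded to C4, and the double bond is drawn between C5 and C2. Between the two pictures C1-C2 breaks and C4-C1 forms. C4-C5 drops to a single bond, and C5-C2 rises to a double bond. The four reacting atoms make up a four-membered ring at the saddle point.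

The forecaster reasoned that such a shift should be hard. It reasoned that the four atoms would have to take up a tight ring-like arrangement, and that C1 could not bond well to both ends of the three-carbon unit at once. The forecaster thought that the amino group on C5 would let the three-carbon unit carry charge toward the end not bonded to C1. It thought that the imine nitrogen and the methyl group on C1 would let that carbon tolerate positive or radical character. In the forecaster's view this help should bring the cost down somewhat, but the barrier was expected to stay high. The forecaster judged the two sides to be isomers of nearly equal stability, so it expected a central transition state. Both C1-C2 and C4-C1 should then be long and roughly equal. The forecaster expected C4-C1 to be slightly the longer of the two, because the methyl group on C4 and the amino-bearing unit should resist close approach.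

Now the picture at the saddle point. The calculation gives 1.79 Å for C1-C2 and 1.81 Å for C4-C1 at the transition state. On these two distances: C1-C2 at the transition state, 1.79 Å, and C4-C1, 1.81 Å, are about the same. A word on definitions is needed here: bond orders are Wiberg bond orders in the IAO basis and charges are IAO charges, at B3LYP-D3(BJ)/def2-SVP on the data set's geometries. The calculation gives a C1-C2 bond order of 0.63 at the transition state and a C4-C1 bond order of 0.60. The two bonds inside the three-carbon unit show a C4-C5 bond order of 1.14 and a C5-C2 bond order of 1.11. On each bond's share of its change: C1-C2 has made 37% of its change in bond order, and C4-C1 has made 62% of its change in bond order. On the mean of the two: on average the two forming and breaking bonds stand at 49% of their change in bond order. The charges in the ring show C1 with a charge of 0.25 e, C4 with a charge of -0.22 e and C2 with a charge of -0.40 e.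

The next question is how high the saddle point stands. For the energies, what follows is electronic energy at B3LYP-D3/TZVP in the gas phase wherever nothing else is named, with each barrier counted from the reactant as the data set optimised it on its own. Bond orders and charges are ours, at B3LYP-D3(BJ)/def2-SVP on the geometries of the RGD1 data set; the energies are that set's own, at B3LYP-D3/TZVP; the set assigned the saddle point to this reaction with a trained classifier, and it reports no path followed from it at a DFT level. The data set lists this step in the opposite direction: the side told here as the reactant is the one that it lists as the product, and the barrier told here is counted from the data set's own energies of the saddle point and of that side. The calculation gives a 77.7 kcal/mol barrier in electronic energy at B3LYP-D3/TZVP in the gas phase (above the reactant as the data set optimised it on its own). Between the two sides it gives a reaction energy of -0.2 kcal/mol in electronic energy at B3LYP-D3/TZVP in the gas phase (between the molecules of the two sides, each as the data set optimised it on its own). For the way back it gives a reverse barrier in electronic energy at B3LYP-D3/TZVP in the gas phase (above the product as the data set optimised it on its own) that comes to 78.0 kcal/mol.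

That leaves the verdicts, item by item. On the barrier: the blind forecast of 42.0 kcal/mol for the barrier in electronic energy at B3LYP-D3/TZVP in the gas phase (above the reactant as the data set optimised it on its own) was 35.7 kcal/mol too low. On the breaking bond: the blind forecast of 2.18 Å for C1-C2 at the transition state was 0.39 Å too long. On the forming bond: the forecast of 2.26 Å for C4-C1 was 0.45 Å too long. On the position of the transition state: the blind forecast that the transition state would be central holds: this is a central transition state.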